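`[C:5]1(C(ON(C)[C@@H]1c1ccc(Br)cc1)=O)=[CH2:3].C1CCCC[CH:9]1`

At the transition state of this step, how far is C9 from C3, and how high is the barrier?

The step as drawn is `[C:5]1(C(ON(C)[C@@H]1c1ccc(Br)cc1)=O)=[CH2:3].C1CCCC[CH:9]1>>[C@@H]1(N(OC(=O)[C:5]1[CH2:3][CH:9]1CCCCC1)C)c1ccc(Br)cc1`.

In kind, the step is an attack of a carbon radical at the methylene end of an alkene that bears a carbonyl group.

Which bonds have to change? One bond forms: C3-C9 joins the methylene carbon of the substrate to the radical carbon of the cyclohexyl radical. C3-C5 falls to a single bond. In the drawn product, C5 is the radical carbon.

Which groups sit on the reacting atoms? C3 carries two hydrogens. C9 is a ring carbon of the cyclohexyl radical and carries one hydrogen. C5 belongs to the five-membered ring of the substrate. Its neighbours there are the carbonyl carbon and the ring carbon that bears the bromophenyl group.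

How long are the two bonds at the saddle point? The computed structure shows C3-C9 at 2.36 Å at the saddle point, with C3-C5 at 1.35 Å at the saddle.

What do the same bonds measure on either side of that structure? The calculation gives C3-C5 measuring 1.32 Å at the path's start and C3-C5 measuring 1.48 Å at the end of the path. The new bond shows C3-C9 measuring 1.56 Å in the path's last minimum.

How high does the barrier lie, then? For the energies, barriers start from the two partners' complex, as gas-phase free energy (Grimme's treatment of low modes, 1 atm and 298 K). Behind energies and structures stands OrbMol v2, which is a neural network potential. This step has a 4.1 kcal/mol barrier. One arrangement and conformer of the partners was followed, and a lower one may exist.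

Where does the step finish? Its balance is a reaction energy of -22.4 kcal/mol, between the minima at either end. The potential aims to copy ωB97M-V in def2-TZVPD.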